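`C[CH:8]=[N+:5]=[CH-:7].O1[CH2:3][CH2:9]1`

Question: what does replacing the hydrogen on C8 by a methyl group do to the barrier and to the transition state of this ring-forming addition of a three-atom dipole to the epoxide?

Read the structures as drawn. In the hydrogen member the reaction is `C[CH:8]=[N+:5]=[CH-:7].O1[CH2:3][CH2:9]1>>C[CH:8]1[N:5]=[CH:7][CH2:9]O[CH2:3]1`, and in the methyl member it is `C[C:8](C)=[N+:5]=[CH-:7].O1[CH2:3][CH2:9]1>>C[C:8]1(C)[N:5]=[CH:7][CH2:9]O[CH2:3]1`. The dipole is a chain of C7, N5 and C8, with a formal negative charge on C7 and a formal positive charge on N5. The epoxide `[CH2:9]1[CH2:3]O1` is a three-membered ring of one oxygen with C3 and C9. C9-C7 forms, C8-C3 forms, and C3-C9 breaks. The product is a six-membered ring that holds the oxygen and N5. C8 bears one methyl group and one hydrogen in the hydrogen member and two methyl groups in the methyl member. The varied group therefore sits directly on an atom that receives a new bond.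

From the structures alone, the forecaster reasoned that C8 has to bend toward C3 as its new bond is made. It argued that a second methyl group would leave little room for that approach. The forecaster thought that the quaternary centre being built would be the more demanding arrangement. It reasoned that two methyl groups would also stabilise the dipole itself, so that the reactant would sit more comfortably than the transition state. The forecaster assumed that nothing at the other changing bonds would compensate. The forecaster expected the hydrogen member to have the lower barrier, by a clear margin.

On conventions: unless something else is named, an energy here is an electronic energy at B3LYP-D3/TZVP in the gas phase, and a barrier is counted from the separate reactants, each as the data set optimised it on its own. The energies are the RGD1 data set's own, at B3LYP-D3/TZVP; the set assigned each saddle point to its reaction with a trained classifier and reports no path followed from any of them at a DFT level; bond orders and charges are ours, at B3LYP-D3(BJ)/def2-SVP on the data set's geometries. On which member comes out below, the blind forecast that the hydrogen member would have the lower barrier does not hold: the barrier in electronic energy at B3LYP-D3/TZVP in the gas phase (above the separate reactants, each as the data set optimised it on its own) for the hydrogen member, 48.3 kcal/mol, is higher than that for the methyl member, 47.0 kcal/mol. For the size of the difference, the blind forecast of 2.5 kcal/mol for the gap by which the hydrogen member would lie below the other, both barriers taken in electronic energy at B3LYP-D3/TZVP in the gas phase (above the separate reactants, each as the data set optimised it on its own), came out 3.8 kcal/mol too large. Stated from one member to the other, the barrier in electronic energy at B3LYP-D3/TZVP in the gas phase (above the separate reactants, each as the data set optimised it on its own) of the methyl member lies 1.3 kcal/mol below that of the hydrogen member.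

Now the two transition states, in each of which the reacting atoms form a ring of five atoms. For what comes next, by bond order is meant the Wiberg bond order in the IAO basis, by charge the IAO charge, at B3LYP-D3(BJ)/def2-SVP on the data set's geometries. The varied group stands on C8. The bond to ask about at once is C8-C3, set against its partner: C8-C3 and C9-C7 are about equally far along at the transition state of the hydrogen member, and at the transition state of the methyl member, C9-C7 and C8-C3 are about equally far along. For the breaking bond of the epoxide, C3-C9 and C8-C3 are about equally far along at the transition state of the hydrogen member. Regarding position, the transition state is early in both members. Setting the members side by side, the two members are about the same in the share of its change in bond order that C9-C7 has made, the share of its change in bond order that C8-C3 has made, the share of its change in bond order that C3-C9 has made, the charge on C7, the charge on C9 and the charge on C3, all at the transition state. One reacting atom stands apart, the substituted carbon itself: the charge on C8 at the transition state of the hydrogen member, -0.04 e, is more negative than that at the transition state of the methyl member, 0.11 e. For the product side, the reaction energy in electronic energy at B3LYP-D3/TZVP in the gas phase (between the molecules of the two sides, each as the data set optimised it on its own) for the hydrogen member, -71.9 kcal/mol, and that for the methyl member, -71.1 kcal/mol, are about the same.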